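`CC(C)/[CH:1]=[S+:8]/[O-:4].C1CC1[CH:5]=[CH2:6]>>CC(C)[C@@H:1]1[S:8][O:4][C@H:5](C2CC2)[CH2:6]1`

`CC(C)/[CH:1]=[S+:8]/[O-:4].C1CC([CH:5]=[CH2:6])C1>>CC(C)[C@@H:1]1[S:8][O:4][C@H:5](C2CCC2)[CH2:6]1`

The two reactions shown share their class: either one, taken from left to right as drawn, is a 1,3-dipolar cycloaddition of a sulfine (a thiocarbonyl oxide) to an alkene.

The cyclopropyl member and the cyclobutyl member differ in one group, the ring on C5: three carbon atoms in the cyclopropyl member, four in the cyclobutyl member. On the left-hand side of each member stand two molecules. One is the sulfine, with an isopropyl group on C1, a double bond C1-S8, a formal positive charge on S8 and a formal negative charge on O4. The other is an alkene, a double bond C6-C5 with C6 as its methylene end and C5 carrying the ring. On the right-hand side of each member stands one molecule, a five-membered ring that runs C1, S8, O4, C5, C6 and back to C1. In both members the right-hand side has two bonds that the left-hand side lacks: C1-C6 is a new bond and O4-C5 is a new bond. C1-S8 drops to a single bond, C6-C5 drops to a single bond, and the formal charges on S8 and O4 are gone. The varied ring stands on C5 on both sides, directly on an atom whose bonds change: on the left-hand side on an alkene carbon, on the right-hand side on the ring carbon bonded to O4.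

Neither the level nor the medium changes: each number is a reaction energy at B3LYP-D3(BJ)/def2-SVP in the gas phase; lower means more negative or less positive, and a lower member is named only where the two differ by more than 1.0 kcal/mol; a reaction energy is, for both members, the difference between the separate, relaxed molecules of the two sides, left-hand side subtracted from right-hand side; the structures of reactants and products were optimised once, at B3LYP-D3(BJ)/def2-SVP, and their harmonic frequencies come from that level too; free energy is meant at 298.15 K, with each molecule as an ideal gas at 1 atm; where two molecules become one, the free motion of two is traded for vibration in one, and the entropy so lost puts the reaction energy in free energy above the electronic one. In electronic energy, -45.9 kcal/mol is computed as the reaction energy of the cyclopropyl member, -47.9 kcal/mol as that of the cyclobutyl member; the two differ by 2.0 kcal/mol, with the cyclobutyl member the lower. The reaction energies in free energy are -27.5 kcal/mol (the cyclopropyl member) and -29.4 kcal/mol (the cyclobutyl member), so that the cyclobutyl member lies 1.9 kcal/mol lower. The difference, the cyclobutyl member's reaction energy less the cyclopropyl member's, is what a formal exchange would cost or give: the cyclobutyl member's reaction forwards together with the cyclopropyl member's backwards. The cyclopropyl member's reaction energy shifts by +18.4 kcal/mol between electronic energy and free energy; the cyclobutyl member's shifts by +18.5 kcal/mol: the difference goes from -2.0 kcal/mol to -1.9 kcal/mol, a change of 0.1 kcal/mol. For this class the count runs over 480 pairs, which draw on 376 reactions: the median sizes are 18.6 kcal/mol for the shift of a reaction energy and 0.5 kcal/mol for the change of a difference; in eight pairs out of ten the change stays at 1.0 kcal/mol or less; for the 374 pairs that can be ranked in electronic energy, the ranking in free energy is the same in 337, reversed in none and too close to call in 37; this pair was itself counted. For one more pair from the class, the difference in electronic energy serves as the estimate in free energy, to within 1.0 kcal/mol eight times out of ten; the lower member stays the lower in 337 of 374 pairs that can be ranked; single reaction energies are shifted at least twice as much, 18.6 kcal/mol against 0.5 kcal/mol in the median; what is measured is the change of the kind of energy, not the error of the harmonic treatment. This pair: a change of 0.1 kcal/mol in the difference, within the 1.0 kcal/mol that covers eight pairs in ten; and the cyclobutyl member keeps the lower reaction energy from electronic energy to free energy.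

How often such an estimate holds was counted on some computed cases of the class; for further cases it may hold less often.

Oxidised sulfur needs a larger basis than def2-SVP. With the geometries unchanged, a better level, ωB97M-V/def2-TZVP, gives electronic reaction energies of -37.3 kcal/mol for the cyclopropyl member and -39.0 kcal/mol for the cyclobutyl member.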